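The structures as drawn are `c1cc(c(c(c1)C(c1cccnc1)=O)OC[CH:1]=[CH2:6])Cl.[C:2](#[N+:7][O-:3])c1ccc(cc1)F>>c1(OC[C@H:1]2[CH2:6][C:2](c3ccc(F)cc3)=[N:7][O:3]2)c(Cl)cccc1C(c1cccnc1)=O`. The drawing shows a cycloaddition of a nitrile oxide to a terminal alkene. On the left, the substrate carries a terminal alkene, the double bond C6-C1, with C1 joined through a methylene group to the ether oxygen of a chlorinated benzene ring. That ring also bears a ketone, whose other side is a pyridine ring. The fluorophenyl nitrile oxide has C2 triply bonded to a positively charged N7, and N7 bonded to a negatively charged O3. On the right, C6-C2 and C1-O3 are new bonds, C6-C1 has dropped to a single bond and C2-N7 is drawn double. The product carries a five-membered ring of three carbons, one nitrogen and one oxygen.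

The forecaster was given the structures, the changing bonds, the method and what was asked, but no number. The forecaster reasoned that C6-C2 and C1-O3 would form in a single step at unequal rates. The forecaster expected C6-C2 to be the shorter contact at the transition state. It reasoned that the dipole carbon would have to bend away from linearity and that the terminal alkene carbon would be easily reached. C1-O3 should be noticeably longer at that point. The forecaster judged the difference to be modest because it thought the alkene nearly unpolarised. The forecaster assumed that the allyloxy carbon would withdraw electrons only slightly. It reasoned that the aryl ether with its ketone and pyridine groups would be too remote to affect the reacting atoms. For the barrier, the forecaster reasoned from the intrinsic electronic barrier expected for simple nitrile oxides on unactivated alkenes. The forecaster thought that bending the dipole would cost much of the activation energy. It pictured the two large aromatic partners in weak contact with the pyridine and the ketone. It reasoned that part of this attraction would be lost when the partners reorganised, and that this loss would raise the barrier.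

The origin of both energies and geometries is OrbMol v2, which is a neural network potential. The potential was trained to match ωB97M-V with def2-TZVPD. Energies and geometries both carry a correction from a small network trained on like steps at the potential's target DFT level. The zero is the complex of both partners, in gas-phase electronic energy. The step carries a reaction energy of -42.4 kcal/mol from start to end of the path. For the same step the computation shows a 19.1 kcal/mol barrier. The blind forecast of 16.0 kcal/mol for the barrier proved 3.1 kcal/mol too low. The barrier counts from one conformer and arrangement of the partners, and a lower one is not ruled out.

How far have the bonds changed at the saddle point? Wiberg bond orders and charges were computed with GFN2-xTB. The forming bonds show a C6-C2 bond order of 0.26 in the transition state and a C1-O3 bond order of 0.20. The bonds within the partners stand at a C6-C1 bond order of 1.69, a C2-N7 bond order of 2.08 and an N7-O3 bond order of 1.37. The product has C6-C2 measuring 1.51 Å in the path's last minimum and C1-O3 at 1.44 Å at the path's end. The optimised transition state has a C6-C2 distance of 2.17 Å. The forecast of 2.24 Å for C6-C2 turned out 0.07 Å too long. For the carbon-oxygen contact, the same structure has C1-O3 of length 2.25 Å in the transition structure. The forecast of 2.42 Å for C1-O3 proved 0.17 Å too long.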